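A five-membered ring made in one go from a three-atom unit and a double bond: the forecaster thought of that on seeing the two structures. The reaction as drawn is `N#C[C:1]#[N+:8][O-:3].C/[CH:5]=[CH:2]\Cl>>C[C@@H:5]1[O:3][N:8]=[C:1](C#N)[C@@H:2]1Cl`. To fix the names, partner A is `N#C[C:1]#[N+:8][O-:3]`, which bears C1, O3 and N8, and partner B is `C/[CH:5]=[CH:2]\Cl`, which bears C2 and C5. Two new bonds appear in the drawing. C1-C2 forms between the carbon that carries the cyano group and the alkene carbon that carries chlorine. O3-C5 forms between the oxygen and the alkene carbon that carries the methyl group. The product `C[C@@H]1ON=C(C#N)[C@@H]1Cl` is a ring of five atoms with the methyl group and the chlorine on neighbouring ring carbons.

The forecaster reasoned that the cyano group would make C1 the electron-hungry end of its molecule. It thought that the alkene would be roughly neutral, with the methyl group pushing mildly and the chlorine pulling and pushing at once. From there it expected the carbon-carbon contact to be the tighter of the two at the top of the climb, and it expected the carbon-oxygen contact to sit somewhat further out. For the climb itself, the forecaster assumed a price for bringing two free molecules together, set on top of an electronic part that it expected to be small. It reasoned that a unit of this kind with a pulling group should add readily to a plain alkene, and it expected the chlorine at the attacked carbon to add some cost. Since both contacts would still be long and only partly developed, the forecaster concluded that the top of the climb should come near the starting side, as it thought proper for a ring closure that releases energy.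

Now to the calculation, beginning with the geometry. At the saddle point the reacting atoms form a ring of five atoms, and the path has a single stage. The optimised structure has C1-C2 measuring 2.21 Å at the transition state. On that distance, the forecast of 2.20 Å for C1-C2 is 0.01 Å shorter than the calculated value and counts as a hit. For scale, the same contact ends as C1-C2 measuring 1.51 Å at the product end of the path. The other new contact appears as O3-C5 measuring 2.35 Å at the transition state. The forecast of 2.38 Å for O3-C5 is 0.03 Å longer than the calculated value and counts as a hit. In the finished ring the calculation finds O3-C5 measuring 1.46 Å at the product end of the path.

Distances are one way to look at a bond in the making, and the sharing of electrons is another. A word on the measure used: the bond orders are of Wiberg's kind, in the IAO basis and the charges are IAO charges, at B3LYP-D3(BJ)/def2-SVP. By this measure C1-C2 has made 29% of its change in bond order at the transition state, and O3-C5 has made 23% of its change in bond order. The bonds that are drawn multiple in the starting molecules can be read the same way: the saddle point shows C2-C5 with a bond order of 1.60 and C1-N8 with a bond order of 1.98. Across the pair, on average the two forming bonds stand at 26% of their change in bond order. As to where the saddle point lies on the way, the blind forecast that the transition state would be early holds: this is an early transition state.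

What moves between the two molecules at that point? Here partner A has taken up 0.10 e of charge at the transition state. The frontier orbitals of the separate molecules can be set beside this: the gap from the HOMO of partner A to the LUMO of partner B at B3LYP-D3(BJ)/def2-SVP, 8.5 eV, is larger than the gap from the HOMO of partner B to the LUMO of partner A at B3LYP-D3(BJ)/def2-SVP, 4.5 eV.

That leaves the energies, and a convention is needed for them: the level is PBE0-D3(BJ)/def2-TZVP//B3LYP-D3(BJ)/def2-SVP in the gas phase and the energies are given in free energy (low modes after Grimme, 1 atm), unless something else is named; a barrier is counted from the separated molecules. For the whole change the computed result is a reaction energy of -30.4 kcal/mol in free energy (low modes after Grimme, 1 atm) between the separate, relaxed molecules of the two sides at PBE0-D3(BJ)/def2-TZVP//B3LYP-D3(BJ)/def2-SVP in the gas phase. The climb to the saddle point comes out as a barrier of 24.9 kcal/mol in free energy (low modes after Grimme, 1 atm) above the separated molecules at PBE0-D3(BJ)/def2-TZVP//B3LYP-D3(BJ)/def2-SVP in the gas phase. Against this number, the blind forecast of 22.5 kcal/mol for the barrier in free energy (low modes after Grimme, 1 atm) above the separated molecules at PBE0-D3(BJ)/def2-TZVP//B3LYP-D3(BJ)/def2-SVP in the gas phase lies 2.4 kcal/mol under the calculated value.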